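Which bonds have to be made and broken in `C[C:9]1(C)[C:8](=O)[CH:4]=[C:6]1OC(F)(F)F>>C[C:9](C)=[C:6](OC(F)(F)F)[CH:4]=[C:8]=O`? C8-C9 breaks. C8-C4 rises to a double bond, C6-C9 rises to a double bond, and C4-C6 drops to a single bond. Those four bonds are all that change, and no pair of atoms that stood apart in the reactant becomes bonded.

What does the reactant look like around those bonds? `C[C:9]1(C)[C:8](=O)[CH:4]=[C:6]1OC(F)(F)F` is a cyclobutenone, a four-membered ring of carbons. C9 is the saturated ring carbon: it carries two methyl groups and is bonded to C8 and C6. C8 is the carbonyl carbon, bonded to C9, C4 and the oxygen. C4 carries a hydrogen and shares the ring double bond with C6. C6 carries the trifluoromethoxy group through that group's oxygen and is bonded to C9.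

What does the product look like? `C[C:9](C)=[C:6]([CH:4]=[C:8]=O)OC(F)(F)F` is an open chain, with the four carbons in the sequence C9, C6, C4, C8 and the carbonyl oxygen at the end of it. C9 still carries its two methyl groups and is double-bonded to C6. C6 still carries the trifluoromethoxy group and has a single bond to C4. C4 keeps its hydrogen and is double-bonded to C8, and C8 is double-bonded to the oxygen as well. That end of the chain is a ketene.

How many double bonds does each side have? The reactant has two, C4-C6 and the carbonyl. The product has three, C6-C9, C8-C4 and the carbonyl. The two ends of the broken bond, C8 and C9, each stand in a double bond in the product. The bonds to the methyl groups, the hydrogen and the trifluoromethoxy group stay in place.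

How high is the barrier to this ring opening? No structure was relaxed in a solvent: each number there rests on single points at the gas-phase geometries and is set against the gas phase; energies are electronic, at B3LYP-D3(BJ)/def2-SVP, the barrier counted from the minimum at the reactant end of the path; 0.5 kcal/mol or less counts as about the same. The calculation finds a barrier of 24.7 kcal/mol in the gas phase for this ring opening.

In the conductor-like model acetonitrile raises the barrier by 1.8 kcal/mol and toluene raises it by 1.0 kcal/mol. In SMD acetonitrile raises the barrier by 2.1 kcal/mol and toluene raises it by 1.3 kcal/mol. Which of the two continuum models is used, the conductor-like one or SMD, moves the barrier by no more than 0.5 kcal/mol for either solvent.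

Charges are IAO charges. The labelled atoms are C9, C8, C4 and C6, the ring carbons of the reactant as drawn; at them C8-C9 breaks, C8-C4 rises to a double bond, C6-C9 rises to a double bond and C4-C6 drops to a single bond. Signs aside, the labelled atoms bear 0.15 e more charge at the transition state than at the reactant end of the path. Take 100 steps computed alike whose labelled atoms bear over 0.10 e more charge, signs aside, at the transition state: acetonitrile in the conductor-like model lowers the barrier in 64 of them, leaves it about the same in 20 and raises it in 16; this step is among the 16 with the higher barrier; in SMD acetonitrile raises this step's barrier.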